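Question: for the step `CC(=O)O[C:7]1=[CH:6][CH:3]=[C:5](C)[CH2:1][S:10](=O)(=O)[CH2:2]1>>CC(=O)O[C:7](/[CH:6]=[CH:3]\[C:5](C)=[CH2:1])=[CH2:2].O=[S:10]=O`, which bonds change, in what sequence, and how high is the barrier?

The reactant is a seven-membered ring. S10 carries two oxygens and sits between the methylene carbons C1 and C2. C1 is attached to C5, which bears the methyl group, while C2 is attached to C7, which bears the acetoxy group. C3 and C6 each carry one hydrogen and link C5 to C7.

As drawn, from left to right, this step is a cheletropic loss of sulfur dioxide from a 2,7-dihydrothiepine 1,1-dioxide to a hexa-1,3,5-triene whose middle double bond is cis along the chain.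

Two bonds break, C1-S10 and C2-S10, and sulfur dioxide leaves with both of its oxygens. In the drawn product, C1-C5 rises to a double bond, C3-C6 rises to a double bond and C7-C2 rises to a double bond, while C5-C3 drops to a single bond and C6-C7 drops to a single bond. The two carbons bound to sulfur have different neighbours, which leaves an open question: does S10 part from both at an even pace, or does one bond go first?

The path starts with C1-S10 measuring 1.84 Å at the reactant end of the path and C2-S10 measuring 1.85 Å. The saddle point has C1-S10 at 2.13 Å and C2-S10 at 2.54 Å at the transition state. The bond orders are of Wiberg's kind, in the IAO basis and the charges are IAO charges, at B3LYP-D3(BJ)/def2-SVP. The bond order of C1-S10 at the transition state, 0.43, is larger than that of C2-S10, 0.19. How far has each bond come? C2-S10 stands at 74% of its change in bond order at the transition state, while C1-S10 stands at 46% of its change in bond order. Along the path C2-S10 changes before C1-S10, and the structure has a synchronicity of 0.76 at the transition state.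

What has happened in the carbon frame by then? The new double bonds appear with a bond order of 1.55 for C7-C2 at the transition state, a bond order of 1.34 for C1-C5 and a bond order of 1.52 for C3-C6. The old double bonds appear with a bond order of 1.33 for C5-C3 and a bond order of 1.26 for C6-C7.

Where does this point lie between reactant and product? On average the two breaking bonds stand at 60% of their change in bond order, and the saddle point is late. The path runs in one stage.

That leaves the energy. What follows is free energy (harmonic, 1 atm) at ωB97M-V/def2-TZVP on geometries from B3LYP-D3(BJ)/def2-SVP in the gas phase wherever nothing else is named, with each barrier counted from the reactant at its lowest located minimum. For the climb, the calculation gives a barrier of 32.5 kcal/mol at ωB97M-V/def2-TZVP//B3LYP-D3(BJ)/def2-SVP in the gas phase, in free energy (harmonic, 1 atm), above the reactant at its lowest located minimum. The step ends with a reaction energy of 6.9 kcal/mol at ωB97M-V/def2-TZVP//B3LYP-D3(BJ)/def2-SVP in the gas phase, in free energy (harmonic, 1 atm), between the separate, relaxed molecules of the two sides.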